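Here is today's step, with the labels you will need: `O=[c:7]1[o:9][n:1][c:5](-[c:6]2ccc(-c3ccccc3F)o2)[o:8]1>>O=[C:7]=[O:9].Fc1ccccc1-c1cc[c:6]([N:1]=[C:5]=[O:8])o1`. On seeing these structures, the forecaster thought of one fused event: the ring should fall apart while the furyl group slides from C5 over to N1.

The step drawn here, read from left to right, is a loss of carbon dioxide from a dioxazolone to an isocyanate (the Lossen type).

Let us read the drawing before going on. On the left you have a five-membered ring that runs from C7 through O9, N1, C5 and O8 back to C7, and the furan carbon C6 is bonded to C5. On the right, C7 and O9 belong to carbon dioxide, while N1, C5 and O8 make up the isocyanate, with C6 now bonded to N1. C6-N1 forms, and C6-C5, N1-O9 and C7-O8 break.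

What would somebody make of this with only the structures in hand? The forecaster reasoned that the weak N1-O9 bond should begin to stretch as C7 lets go of O8. The forecaster argued that the large driving force should keep the transition state from travelling all the way to the products. The forecaster concluded that the transition state would be central.

And the lengths at that point? The forecaster pictured C6-C5 stretched past a normal single bond. It assumed that C6-N1 should still be long.

How high should the climb be? The forecaster reasoned that an electron-rich furan carbon should migrate well and should make the migration cheaper. It assumed that the remote fluorophenyl ring should hardly change the barrier. It also reasoned that this ring should need heating on decomposition, though no extreme temperatures.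

Now you can turn to the calculation, and you begin with the reactant. Its end of the path has an N1-O9 distance of 1.41 Å at the reactant end of the path, a C7-O8 distance of 1.38 Å and a C6-C5 distance of 1.44 Å.

Now go to the transition state. Where does the new bond stand there? The optimised structure shows a C6-N1 distance of 2.08 Å at the transition state. The forecast of 2.10 Å for C6-N1 came out 0.02 Å too long, which counts as a hit.

What about the bond that joins the furan to C5? The calculation shows a C6-C5 distance of 1.49 Å. The forecast of 1.78 Å for C6-C5 came out 0.29 Å too long.

The other two breaking bonds stand at an N1-O9 distance of 1.95 Å and a C7-O8 distance of 1.97 Å.

How much does it cost to reach this structure? You need the convention in place before any height: the level is ωB97M-V/def2-TZVP//B3LYP-D3(BJ)/def2-SVP in the gas phase, the energies are given in electronic energy and a barrier is counted from the reactant at its lowest located minimum, unless something else is named. The barrier in electronic energy above the reactant at its lowest located minimum in the gas phase, always with the saddle point and the minima on both sides as optimised at B3LYP-D3(BJ)/def2-SVP, comes to 39.7 kcal/mol at B3LYP-D3(BJ)/def2-SVP, 38.2 kcal/mol at B3LYP-D3(BJ)/6-31G(d), 46.7 kcal/mol at PBE0-D3(BJ)/def2-SVP, 41.7 kcal/mol at ωB97X-D/6-311+G(d,p) and 43.6 kcal/mol at ωB97M-V/def2-TZVP. The blind forecast of 31.0 kcal/mol for the barrier in electronic energy above the reactant at its lowest located minimum at ωB97M-V/def2-TZVP//B3LYP-D3(BJ)/def2-SVP in the gas phase came out 12.6 kcal/mol too low.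

And what about the step as a whole? Across both sides the calculation arrives at a reaction energy of -39.8 kcal/mol in electronic energy between the separate, relaxed molecules of the two sides at ωB97M-V/def2-TZVP//B3LYP-D3(BJ)/def2-SVP in the gas phase.

Lengths alone leave one question open: how far has each bond come? For that you need one more convention: the bond orders are of Wiberg's kind, in the IAO basis and the charges are IAO charges, at B3LYP-D3(BJ)/def2-SVP. The new bond carries a bond order of 0.22 for C6-N1 at the transition state. The bond order of N1-O9 at the transition state, 0.35, is smaller than that of C6-C5, 0.90. The bond order of C7-O8 at the transition state, 0.29, is smaller than that of N1-O9, 0.35.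

And the bonds that stay in the two fragments? They stand at a bond order of 1.62 for O9-C7 at the transition state and a bond order of 1.43 for C5-O8.

Where does the charge sit on the two oxygens that lose a ring bond? On O9 the calculation has a charge of -0.21 e on O9 at the reactant end of the path, then a charge of -0.33 e on O9 at the transition state. On O8 it has a charge of -0.29 e on O8 at the reactant end of the path, then a charge of -0.44 e on O8 at the transition state.

Now put each bond on its own scale, from where it starts to where it ends. N1-O9 has made 65% of its change in bond order, and C7-O8 has made 70% of its change in bond order. C6-N1 has made 18% of its change in bond order, and C6-C5 has made 18% of its change in bond order. On average the four forming and breaking bonds stand at 43% of their change in bond order. The blind forecast that the transition state would be central holds: the saddle point is central.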